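`C/[CH:6]=[CH:9]/[CH:2]=[CH2:5].C=C[CH:7]=[O:1]>>C=C[C@@H:7]1[C@@H:6](C)[CH:9]=[CH:2][CH2:5][O:1]1`

`CC(=O)/[CH:6]=[CH:9]/[CH:2]=[CH2:5].C=C[CH:7]=[O:1]>>C=C[C@H:7]1[C@H:6](C(C)=O)[CH:9]=[CH:2][CH2:5][O:1]1`

Each of the two reactions drawn here, read from left to right, is a hetero-Diels-Alder reaction of a diene with a heterodienophile.

In the methyl member and the acetyl member alike, the partner is acrolein, a three-carbon aldehyde with a vinyl group on its carbonyl carbon C7 and with O1 as its carbonyl oxygen. Alike too is the four-carbon diene chain of C6, C9, C2 and C5, with double bonds at C6-C9 and C2-C5 and a terminal methylene at C5. Two bonds form: C6-C7 and C5-O1. No bond breaks outright. C6-C9 drops to a single bond, C2-C5 drops to a single bond, C7-O1 drops to a single bond, and C9-C2 rises to a double bond. The vinyl group on C7 is carried through untouched. The one group that is changed stands on C6: a methyl group in the methyl member, and in the acetyl member an acetyl group, bonded to C6 through its carbonyl carbon. C6 takes on the new bond to C7, so the group sits directly on a reacting atom. Each product is a six-membered ring of five carbons and one oxygen, in the sequence O1, C7, C6, C9, C2, C5, with its double bond at C9-C2. C7 bears the vinyl group, and C6 bears the methyl or the acetyl group.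

No structure is optimised anew for either level: the geometries are those of B3LYP-D3(BJ)/def2-SVP; a gap is called only where it is larger than 1.0 kcal/mol; all barriers here are electronic energies in the gas phase; a barrier means, for both members, the height above the separated molecules. The members are compared by their exo transition states, and the endo ones are left out.

The methyl member's barrier stands at 22.8 kcal/mol and the acetyl member's at 20.3 kcal/mol at B3LYP-D3(BJ)/def2-SVP, a gap of 2.5 kcal/mol with the acetyl member as the lower.

At B3LYP-D3(BJ)/def2-TZVP the barrier is 26.4 kcal/mol for the methyl member and 23.9 kcal/mol for the acetyl member: the two lie 2.5 kcal/mol apart, and the acetyl member has the lower barrier.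

The barriers move by +3.6 kcal/mol for the methyl member and by +3.6 kcal/mol for the acetyl member between B3LYP-D3(BJ)/def2-SVP and B3LYP-D3(BJ)/def2-TZVP; the gap, the acetyl member's barrier less the methyl member's, stays at -2.5 kcal/mol: unchanged to the tenth.

With 509 pairs of 516 reactions of this class counted, a gap moves by 0.3 kcal/mol in the median where a barrier moves by 3.8 kcal/mol (sizes alone), and by 0.9 kcal/mol or less in eight pairs of ten; of the 357 pairs whose gap is called at B3LYP-D3(BJ)/def2-SVP, the order at B3LYP-D3(BJ)/def2-TZVP is the same in 334, the reverse in 1 and too close to call in 22; this pair is among those counted.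

Where a further pair of the class comes in, take the gap at B3LYP-D3(BJ)/def2-SVP as the estimate of the gap at B3LYP-D3(BJ)/def2-TZVP, usually to within 0.9 kcal/mol; against a gap's 0.3 kcal/mol, a barrier's own median move is 3.8 kcal/mol: twice as much or more; none of these numbers says how accurate either level is.

The gap of this pair moves by 0.0 kcal/mol, which lies within the 0.9 kcal/mol that covers eight cases of ten; and the order stands: the lower barrier is the acetyl member's at B3LYP-D3(BJ)/def2-SVP and at B3LYP-D3(BJ)/def2-TZVP.

How often such an estimate holds was counted on some computed cases of the class; for further cases it may hold less often.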